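A: The forecaster had the structures, the bonds that change, the level, the medium and the question, and it had no number from the calculation. The drawing in front of it was `C[Si:2](C)(C)[C:6](c1ccc(C(F)(F)F)cc1)=[O:8]>>C[Si:2](C)(C)[O:8][C:6]c1ccc(C(F)(F)F)cc1`.

B: Read the left side for me.

A: Si2 carries three methyl groups and is bonded to C6. C6 is the carbonyl carbon, double-bonded to O8 and joined to a six-membered ring, and that ring bears a trifluoromethyl group opposite C6. On the right, Si2 is bonded to O8, and the neighbours of C6 are O8 and the ring.

The step drawn here, read from left to right, is a 1,2-shift of silicon from carbon to oxygen in an acylsilane.

B: So what must change?

A: Si2-O8 forms, Si2-C6 breaks, and C6-O8 drops to a single bond.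

B: What did the forecaster weigh?

A: The forecaster reasoned that the silicon-oxygen bond would be stronger than the silicon-carbon bond. It reasoned that donation from the oxygen lone pair would repay the lost carbonyl double bond in part. It concluded that the step should be distinctly uphill.

B: And the saddle point?

A: The forecaster pictured a transition state that would resemble the product. It concluded that this point would be late, with Si2-O8 largely made and Si2-C6 substantially stretched. Both partial bonds should be stretched in a triangular arrangement of the three reacting atoms. It assumed that the high energy of the product would govern the barrier. It guessed a value for each partial bond and one for the barrier.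

B: Does the calculation locate such a point?

A: It locates a saddle point with a single imaginary frequency of 167i cm-1. The path runs in two stages through a single transition state, with no minimum between them.

B: Take the breaking bond.

A: The optimised reactant has Si2-C6 at 1.95 Å at the reactant end of the path, and the saddle point has Si2-C6 at 2.05 Å at the transition state. The forecast of 2.25 Å for Si2-C6 came out 0.20 Å too long.

B: Which length comes next?

A: The bond to oxygen. The product end has Si2-O8 at 1.75 Å at the product end of the path, and the saddle point has Si2-O8 at 1.88 Å at the transition state. The forecast of 1.95 Å for Si2-O8 came out 0.07 Å too long, which counts as a hit.

B: How is the electron density shared out along the way?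

A: The bond orders are of Wiberg's kind, in the IAO basis and the charges are IAO charges, at B3LYP-D3(BJ)/def2-SVP. The reactant carries 1.03 e on Si2 at the reactant end of the path, 0.11 e on C6 and -0.39 e on O8. The saddle point carries 1.23 e on Si2 at the transition state, 0.02 e on C6 and -0.46 e on O8.

B: And how far have the bonds come?

A: The saddle point has an Si2-O8 bond order of 0.40, an Si2-C6 bond order of 0.48 and a C6-O8 bond order of 1.57. Si2-O8 has made 58% of its change in bond order, and Si2-C6 has made 44% of its change in bond order. On average the two forming and breaking bonds stand at 51% of their change in bond order, and the calculation adds a synchronicity of 0.86 at the transition state. In the motion across the saddle point, Si2-O8 makes up 54% of the stretching of the two forming and breaking bonds in the imaginary mode.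

B: Where does that place the saddle point on the path?

A: The blind forecast that the transition state would be late does not hold: the transition state is central.

B: Now the energies. How do the two ends of the path compare?

A: Barriers are counted from the minimum at the reactant end of the path; unless something else is named they are given in electronic energy, in the gas phase, at ωB97M-V/def2-TZVP//B3LYP-D3(BJ)/def2-SVP. The two ends are separated by a 21.9 kcal/mol reaction energy in electronic energy between the minima at the two ends of the path at ωB97M-V/def2-TZVP//B3LYP-D3(BJ)/def2-SVP in the gas phase.

B: How far does a continuum medium move the barrier?

A: Going from the gas phase to the SMD (solvation model based on density) continuum model of acetonitrile at B3LYP-D3(BJ)/def2-SVP, in electronic energy, raises the barrier, counted from the reactant at its lowest located minimum, by 1.4 kcal/mol. In the other medium, going from the gas phase to the SMD (solvation model based on density) continuum model of toluene at B3LYP-D3(BJ)/def2-SVP, in electronic energy, moves the barrier, counted from the reactant at its lowest located minimum, by 0.5 kcal/mol, which counts as about the same.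

B: And the barrier itself, level by level?

A: On the geometries optimised at B3LYP-D3(BJ)/def2-SVP, the saddle point's and those of the minima on both sides, the barrier in electronic energy above the minimum at the reactant end of the path in the gas phase comes to 35.8 kcal/mol at B3LYP-D3(BJ)/def2-SVP, 34.0 kcal/mol at B3LYP-D3(BJ)/6-31G(d), 33.5 kcal/mol at M06-2X/6-311+G(d,p), 29.6 kcal/mol at M06-2X/def2-TZVP and 29.2 kcal/mol at ωB97M-V/def2-TZVP. The blind forecast of 30.0 kcal/mol for the barrier in electronic energy above the minimum at the reactant end of the path at ωB97M-V/def2-TZVP//B3LYP-D3(BJ)/def2-SVP in the gas phase came out 0.8 kcal/mol too high, which counts as a hit.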